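`C[C@:3]1(c2cccc(Cl)c2)[CH2:1][C:7](=O)[O:6]1`

C3, the ring carbon bonded to the ring oxygen O6, carries two groups outside the ring: a methyl group and a phenyl ring with a chlorine meta to the point of attachment. C3 has no hydrogen and is a stereocentre as drawn. Its other ring neighbour is C1, a methylene carbon, and C1 is joined to C7, the carbonyl carbon of the lactone. C7 bears a carbonyl oxygen outside the ring, an atom without a label, and O6 links C7 back to C3. The reactant is thus a four-membered lactone, and the reaction as drawn is `C[C@:3]1(c2cccc(Cl)c2)[CH2:1][C:7](=O)[O:6]1>>C[C:3](c1cccc(Cl)c1)=[O:6].O=[C:7]=[CH2:1]`. Neither side of the arrow shows a formal charge.

Reading across the arrow, the ring comes apart into two molecules. C1-C3 breaks and O6-C7 breaks, and these are the two bonds lost. No bond forms between atoms that were apart in the lactone: the two remaining ring bonds, C1-C7 and C3-O6, each rise to a double bond. In the lactone O6 has two carbon neighbours, C3 and C7; in the ketone `C[C:3](=[O:6])c1cccc(Cl)c1` it has C3 alone. That ketone holds C3, O6, the methyl group and the chlorophenyl ring, all still bonded to C3 as in the lactone, and it has no stereocentre, so the configuration at C3 is lost in the same step. C1 and C7 leave with the unlabelled oxygen as ketene, `[CH2:1]=[C:7]=O`, in which C7 has double bonds to C1 and to that oxygen. Every atom of the reactant ends up in one of these two products, and no group migrates.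

Each number in a solvent rests on single points at the gas-phase geometries, in electronic energy at B3LYP-D3(BJ)/def2-SVP, and is set against the gas phase; the barrier is counted from the minimum at the reactant end of the path; up to 0.5 kcal/mol counts as about the same. For this cleavage of the lactone ring the calculation gives a barrier of 47.6 kcal/mol in the gas phase. In acetonitrile the conductor-like model lowers the barrier by 0.1 kcal/mol and SMD raises it by 0.4 kcal/mol: both count as about the same as in the gas phase. In toluene the conductor-like model leaves the barrier unchanged to the tenth of a kcal/mol and SMD raises it by 0.5 kcal/mol: both count as about the same as in the gas phase. Acetonitrile and toluene leave the barrier about where the other does, 0.1 kcal/mol apart, both in the conductor-like model. The saddle point connects the lactone on one side of the path with the ketone and ketene on the other. Charges are IAO charges. The labelled atoms are C1, C3, O6 and C7, the ring atoms of the lactone as drawn: C1-C3 and O6-C7 break at them, and C1-C7 and C3-O6 each rise to a double bond. The labelled atoms bear 0.18 e more charge, whatever its sign, at the transition state than at the reactant end of the path. Of every 100 steps computed alike whose labelled atoms bear over 0.10 e more charge, signs aside, at the transition state, acetonitrile in the conductor-like model lowers the barrier in 73, leaves it about the same in 20 and raises it in 7: this step is one of the 20 with about the same barrier; in SMD acetonitrile leaves this step's barrier about the same.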